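`F/[CH:5]=[CH:3]/[CH:4]=[CH2:2].COC(=O)[C:1](Cl)=[CH2:8]`

Let us draw the ring of atoms in which the bonds change: C1, C2, C4, C3, C5, C8, six atoms at the saddle point, which the calculation finds endo, with the diene s-cis. The diene is `F/[CH:5]=[CH:3]/[CH:4]=[CH2:2]`, with fluorine on C5 and a methylene end at C2. Its partner is `COC(=O)[C:1](Cl)=[CH2:8]`, where C1 carries both the chlorine and the ester group and C8 is a methylene end. We read the changes off the drawing. C2-C1 forms, and C5-C8 forms. C4-C3 rises to a double bond. C2-C4 drops to a single bond, C3-C5 drops to a single bond, C1-C8 drops to a single bond. What we get is the cyclohexene `COC(=O)[C@@]1(Cl)CC=C[C@@H](F)C1`, with chlorine and ester on one ring carbon and fluorine on another.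

Now we want energies, and we have to say how we count them. Our convention: energies are given in electronic energy at B3LYP-D3(BJ)/def2-SVP in the gas phase, unless something else is named, and a barrier is counted from the separated molecules. The saddle point and the minima on both sides were optimised at that level; every other level we write down is a single point on those same geometries.

How high is the climb from the two separated molecules to this saddle point, and how does the number differ from one level to the next? For the geometry's own level we write on the board a barrier of 10.2 kcal/mol in electronic energy above the separated molecules at B3LYP-D3(BJ)/def2-SVP in the gas phase. How much energy is set free once the ring is closed? The calculation gives a reaction energy in electronic energy between the separate, relaxed molecules of the two sides at B3LYP-D3(BJ)/def2-SVP in the gas phase that comes to -47.9 kcal/mol.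

We take the other two levels one after another. For the next line, the single points yield a barrier of 16.5 kcal/mol in electronic energy above the separated molecules at M06-2X/def2-TZVP//B3LYP-D3(BJ)/def2-SVP in the gas phase. Set against our starting entry, in electronic energy in the gas phase, the change from B3LYP-D3(BJ)/def2-SVP to M06-2X/def2-TZVP//B3LYP-D3(BJ)/def2-SVP raises the barrier, counted from the separated molecules, by 6.3 kcal/mol. Beside it stands a reaction energy in electronic energy between the separate, relaxed molecules of the two sides at M06-2X/def2-TZVP//B3LYP-D3(BJ)/def2-SVP in the gas phase that comes to -46.8 kcal/mol.

Then the third line. Here we find a barrier of 11.9 kcal/mol in electronic energy above the separated molecules at PBE0-D3(BJ)/def2-TZVP//B3LYP-D3(BJ)/def2-SVP in the gas phase, and with it a reaction energy in electronic energy between the separate, relaxed molecules of the two sides at PBE0-D3(BJ)/def2-TZVP//B3LYP-D3(BJ)/def2-SVP in the gas phase that comes to -50.2 kcal/mol. As for the shift, in electronic energy in the gas phase, the change from B3LYP-D3(BJ)/def2-SVP to PBE0-D3(BJ)/def2-TZVP//B3LYP-D3(BJ)/def2-SVP raises the barrier, counted from the separated molecules, by 1.8 kcal/mol.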